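`F/[CH:2]=[CH:4]/[CH:3]=[CH2:5].CNC(=O)[CH:8]=[CH2:6]`

Let us put the four dienes on the board and look at what hangs on the reacting atoms. Each diene is a chain of four carbons, C5, C3, C4 and C2, drawn with one double bond between C5 and C3 and another between C4 and C2. One end of the chain, C5, is an unsubstituted methylene. The other end, C2, carries one hydrogen and the group that varies. The inner carbons, C3 and C4, carry hydrogens and nothing else.

The partner is the same molecule every time, `[CH2:6]=[CH:8]C(=O)NC`. Its methylene end is C6, and C6 is doubly bonded to C8. C8 carries the carbonyl carbon of an amide group, and the nitrogen of that amide bears a methyl group. Two of the four atoms at the ends of the reacting double bonds therefore carry a substituent, C2 and C8, and the other two, C5 and C6, are methylene ends.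

The labelled reaction of the fluoro member lets us see the connections: `F/[CH:2]=[CH:4]/[CH:3]=[CH2:5].CNC(=O)[CH:8]=[CH2:6]>>CNC(=O)[C@H:8]1[CH2:5][CH:3]=[CH:4][C@H:2](F)[CH2:6]1`. The same labels serve all four members. Two new bonds are made: C5-C8 forms, and C2-C6 forms. The reacting atoms make up a ring of six atoms at the transition state. C3-C4 rises to a double bond. C5-C3 drops to a single bond, C4-C2 drops to a single bond, and C8-C6 drops to a single bond. In the product ring, C6 stands between the two substituted carbons, C2 and C8.

Now for what differs. The change sits directly on C2, an atom that takes up one of the new bonds, and nothing on the partner changes. In the fluoro member, `[CH2:5]=[CH:3]/[CH:4]=[CH:2]/F`, a fluorine atom is bonded to C2. In the nitro member, `[CH2:5]=[CH:3]/[CH:4]=[CH:2]/[N+](=O)[O-]`, C2 is bonded to the nitrogen of a nitro group, drawn with a positive charge on that nitrogen and a negative charge on one oxygen. In the trifluoromethyl member, `[CH2:5]=[CH:3]/[CH:4]=[CH:2]/C(F)(F)F`, and the methyl member, `[CH2:5]=[CH:3]/[CH:4]=[CH:2]/C`, the atom bonded to C2 is a carbon, bearing three fluorines in one case and three hydrogens in the other. That gives us two pairs as drawn: one pair joined to C2 through an atom other than carbon, and one pair joined through carbon.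

We have three questions on the board. How high is the climb to the transition state in each member? Which other quantity changes from member to member alongside that climb? And what do we find at C2 itself, and at the atom arriving there?

Let us fix our convention for energies. Unless something else is named, an energy here is an electronic energy at ωB97M-V/def2-TZVP on geometries from B3LYP-D3(BJ)/def2-SVP in the gas phase, and a barrier is counted from the separated molecules.

We begin with the pair joined through an atom other than carbon. Here the barrier in electronic energy above the separated molecules at ωB97M-V/def2-TZVP//B3LYP-D3(BJ)/def2-SVP in the gas phase for the fluoro member, 16.9 kcal/mol, and that for the nitro member, 16.3 kcal/mol, are about the same. The pair joined through carbon comes next, and for these two the barrier in electronic energy above the separated molecules at ωB97M-V/def2-TZVP//B3LYP-D3(BJ)/def2-SVP in the gas phase for the trifluoromethyl member, 17.0 kcal/mol, and that for the methyl member, 17.7 kcal/mol, are about the same. Over all four dienes, the calculation leaves us with a range of 1.4 kcal/mol between the lowest and the highest value of the barrier in electronic energy above the separated molecules at ωB97M-V/def2-TZVP//B3LYP-D3(BJ)/def2-SVP in the gas phase in the series.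

What about the overall energy of the reaction, from the separate molecules on the left to the ring on the right? In rising order of the reaction energy in electronic energy between the separate, relaxed molecules of the two sides at ωB97M-V/def2-TZVP//B3LYP-D3(BJ)/def2-SVP in the gas phase: the nitro member, -49.9 kcal/mol, and the fluoro member, -49.6 kcal/mol, and the trifluoromethyl member, -49.2 kcal/mol, about the same; the methyl member, -44.9 kcal/mol.

Let us move to the transition state and begin with a plain distance, the one between the methylene end of the diene and the amide-bearing carbon. The optimised structures have C5-C8 at 2.40 Å at the transition state of the fluoro member and C5-C8 at 2.34 Å at the transition state of the nitro member. The pair joined through carbon shows C5-C8 at 2.38 Å at the transition state of the trifluoromethyl member and C5-C8 at 2.36 Å at the transition state of the methyl member.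

Distances are one measure, and bond orders are another. By bond order is meant the Wiberg bond order in the IAO basis, by charge the IAO charge, at B3LYP-D3(BJ)/def2-SVP. How far has each new bond come at the saddle point? With fluorine on the diene, C5-C8 has covered 29% of the way to its product bond order at the transition state of the fluoro member, and C2-C6 has covered 40% of the way to its product bond order. Turning to the nitro group, C5-C8 has covered 31% of the way to its product bond order at the transition state of the nitro member, and C2-C6 has covered 37% of the way to its product bond order. For the diene with the trifluoromethyl group, C5-C8 has covered 30% of the way to its product bond order at the transition state of the trifluoromethyl member, and C2-C6 has covered 40% of the way to its product bond order. With the methyl group, C5-C8 has covered 31% of the way to its product bond order at the transition state of the methyl member, and C2-C6 has covered 41% of the way to its product bond order. Where does that put the saddle points along the path? In the calculation, the transition state is early in all four members.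

That leaves the third question. What charge does C2 carry at the transition state, with the group on it varied? In rising order of the charge on C2 at the transition state: the trifluoromethyl member, -0.17 e; the methyl member, -0.08 e, and the nitro member, -0.08 e, about the same; the fluoro member, 0.19 e. And what of the atom on the partner that is bonding to it, the methylene end C6? For the pair joined through an atom other than carbon, the calculation has -0.26 e on C6 at the transition state of the fluoro member and -0.23 e on C6 at the transition state of the nitro member. The pair joined through carbon carries -0.24 e on C6 at the transition state of the trifluoromethyl member and -0.25 e on C6 at the transition state of the methyl member.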